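Which bonds have to be made and broken in `CO[C@@H:9]1[C:8](=O)[CH:4]=[C:3]1c1ccc(Br)cc1>>CO/[CH:9]=[C:3](/c1ccc(Br)cc1)[CH:4]=[C:8]=O`, and what stands at each reacting atom?

As drawn, from left to right, this step is an electrocyclic ring opening of a cyclobutenone to a vinylketene.

C8-C9 breaks, and no new pair of atoms becomes bonded. Among atoms that stay bonded, C8-C4 rises to a double bond, C3-C9 rises to a double bond, and C4-C3 drops to a single bond. All four changes belong to the same step.

The reactant `CO[C@@H:9]1[C:8](=O)[CH:4]=[C:3]1c1ccc(Br)cc1` has a four-membered ring of carbon atoms, which run C9, C8, C4, C3 round the ring. C8 is the ketone carbon: it carries a doubly bonded oxygen, and its ring neighbours are C9 and C4. C4 bears one hydrogen and is joined to C3 by the ring double bond. C3 bears no hydrogen; its substituent is a phenyl ring with a bromine para to the point of attachment. C9 is the one saturated ring atom: it bears one hydrogen and a methoxy group, and it is a stereocentre with its configuration drawn. No bond of the bromophenyl group or of the methoxy group stands among the changes.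

The product `CO/[CH:9]=[C:3](\[CH:4]=[C:8]=O)c1ccc(Br)cc1` has no ring apart from the bromophenyl ring, and the four labelled carbons run in a line: C9, C3, C4, C8. C8 now ends a ketene unit, doubly bonded to both C4 and its oxygen, and C4 keeps its hydrogen. C9 is now an alkene carbon bearing the methoxy group and its hydrogen, and its partner C3 bears the bromophenyl group and C4. As drawn, the methoxy and bromophenyl groups lie trans across that double bond, and the stereocentre at C9 is gone.

In this class one molecule passes through the saddle point; level, geometries and harmonic frequencies: B3LYP-D3(BJ)/def2-SVP; an ideal gas, 298.15 K, 1 atm; barriers count from the reactant at its lowest located minimum. From electronic to Gibbs free energy a barrier adds three changes: zero-point energy, thermal enthalpy, and entropy times minus the temperature. In electronic energy 33.2 kcal/mol, in free energy 31.3 kcal/mol: this reaction's correction comes to -1.9 kcal/mol. Four in five of 606 counted reactions of the class show a correction from -2.4 kcal/mol to -1.3 kcal/mol, median -1.8 kcal/mol; here it lies inside that range. For a further reaction of the class: its electronic barrier less 1.8 kcal/mol, margin 0.6 kcal/mol: enough in at least four of five counted reactions. Here: 33.2 kcal/mol less 1.8 kcal/mol leaves 31.4 kcal/mol, against 31.3 kcal/mol computed: 0.1 kcal/mol apart, inside the margin.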